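`O=[C:6]([N:7]=[N+:5]=[N-:8])[c:9]1cccc(F)c1>>[N:8]#[N:5].O=[C:6]=[N:7][c:9]1cccc(F)c1`

`O=[C:6]([N:7]=[N+:5]=[N-:8])[c:9]1ccncc1>>[N:8]#[N:5].O=[C:6]=[N:7][c:9]1ccncc1`

Taken from left to right as drawn, the one reaction is a Curtius rearrangement and so is the other.

One group separates the two structures: the 3-fluorophenyl member has a 3-fluorophenyl ring where the 4-pyridyl member has a 4-pyridyl ring. The left-hand side of each reaction is one molecule, an acyl azide, in which C6 carries a doubly bonded oxygen, the ring through C9, and a chain of three nitrogens, N7, N5 and N8. The right-hand side of each is two molecules: dinitrogen, made up of N5 and N8, and an isocyanate. In both members the right-hand side has one new bond, C9-N7, and two bonds are gone, C9-C6 and N7-N5. C6-N7 is drawn single on the left-hand side and double on the right-hand side; N5-N8 is drawn double on the left-hand side and triple on the right-hand side. The ring is joined through C9, an atom whose bonds change: it stands on C6 on the left-hand side and on N7 on the right-hand side. The atoms that tell the two rings apart stand further off. The fluorine of the 3-fluorophenyl member is on the ring carbon two bonds from C9, and the ring nitrogen of the 4-pyridyl member stands opposite C9, three bonds away.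

In the solvent model no structure is relaxed again: reactants and products stand as optimised in the gas phase; for both members the reaction energy is taken between the separate, relaxed molecules of the two sides, right-hand side less left-hand side; reaction energies are ranked with their signs, the more negative being the lower, and not ranked at 1.0 kcal/mol or less apart; neither the kind of energy nor the level changes: each number is an electronic reaction energy at B3LYP-D3(BJ)/def2-SVP.

The reaction energies in the gas phase are -44.2 kcal/mol (the 3-fluorophenyl member) and -46.0 kcal/mol (the 4-pyridyl member); the difference comes to 1.8 kcal/mol, and the lower value belongs to the 4-pyridyl member.

In a conductor-like polarizable continuum model of toluene the 3-fluorophenyl member shows a reaction energy of -43.9 kcal/mol, the 4-pyridyl member one of -45.8 kcal/mol; the 4-pyridyl member's reaction energy is the lower of the two, by 1.9 kcal/mol.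

The 4-pyridyl member's reaction energy less the 3-fluorophenyl member's equals the energy of an exchange on paper, in which the 4-pyridyl member's reaction runs forwards and the 3-fluorophenyl member's backwards.

As the medium changes, the 3-fluorophenyl member's reaction energy shifts by +0.3 kcal/mol, the 4-pyridyl member's by +0.2 kcal/mol; the difference between the two changes by 0.1 kcal/mol, from -1.8 kcal/mol to -1.9 kcal/mol.

For this class the count runs over 297 pairs, which draw on 203 reactions: the median shift of a reaction energy is 0.3 kcal/mol in size, the median change of a difference 0.2 kcal/mol; eight in ten differences change by 0.5 kcal/mol or less; a lower member can be named in the gas phase in 148 pairs: in the conductor-like model of toluene the same member is lower in 139, the other in none, and the call is too close in 9; that count includes this pair.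

Given a further pair from this class, the difference in the gas phase serves as the estimate in the conductor-like model of toluene, to within 0.5 kcal/mol eight times out of ten; the ranking is kept in 139 of 148 ranked pairs; single reaction energies are shifted more, but less than twice as much: 0.3 kcal/mol against 0.2 kcal/mol in the median; the 0.5 kcal/mol reflects how the differences scatter, not how accurate the continuum model is.

This pair's own difference changes by 0.1 kcal/mol between the two settings, within the rule's 0.5 kcal/mol; the 4-pyridyl member stays the lower member, in the gas phase and in the conductor-like model of toluene.

How often such an estimate holds was counted on some computed cases of the class; for further cases it may hold less often.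

On the same geometries the more reliable ωB97M-V/def2-TZVP gives gas-phase reaction energies of -53.3 kcal/mol for the 3-fluorophenyl member and -54.9 kcal/mol for the 4-pyridyl member.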